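The ring of atoms in which the bonds change has five members, two carbons and three nitrogens, and it is built from the two molecules of this reaction: `C[CH:1]=[N+:7]=[N-:8].C1COC([C:9]#[N:5])O1>>C[C@@H:1]1[N:7]=[N:8][N:5]=[C:9]1C1OCCO1`. The step drawn here, read from left to right, is a 1,3-dipolar cycloaddition of a diazo compound to a cyano group. On the left stands the diazo compound `C[CH:1]=[N+:7]=[N-:8]`, a chain of three atoms, C1, N7 and N8, with a formal plus charge on N7 and a formal minus charge on N8. C1 is the carbon end of that chain, and a methyl group sits on it. The second molecule, `C1COC([C:9]#[N:5])O1`, is a cyano compound: C9 is triple-bonded to N5, and C9 is attached to a five-membered ring at the ring carbon that lies between two oxygens. On the right stands one molecule, `C[C@@H:1]1[N:7]=[N:8][N:5]=[C:9]1C1OCCO1`, and its new ring holds three nitrogens in a row, N7, N8 and N5. C1-C9 forms between the carbon end of the diazo chain and the cyano carbon. N8-N5 forms between the nitrogen end of that chain and the cyano nitrogen. C1-N7 drops to a single bond, and C9-N5 drops to a double bond. The formal charges on N7 and N8 are gone on the product side, where C1 is drawn as a stereocentre. No bond breaks as drawn, and no atom is lost. In this class two molecules become one; a single level serves throughout, B3LYP-D3(BJ)/def2-SVP in the gas phase, for geometries and harmonic frequencies too; a reaction energy here is the product side's energy less the reactant side's, taken between the separate, relaxed molecules of the two sides; free energies are for ideal gases at 298.15 K, each species at 1 atm. This step has an electronic reaction energy of -16.9 kcal/mol; in free energy it stands at 1.1 kcal/mol: a correction of +18.0 kcal/mol. The entropy term alone comes to +15.2 kcal/mol: the product is one molecule where two moved and turned freely, and that motion is now vibration; zero-point energy and thermal enthalpy make up the other +2.8 kcal/mol of the correction. For the 22,021 computed steps of whatever class in which two molecules become one, the largest with 28 non-hydrogen atoms, +18.1 kcal/mol is the median correction, and from +16.1 kcal/mol to +19.7 kcal/mol lie four in five; without a class to go by, the estimate is the electronic reaction energy plus 18.1 kcal/mol, give or take 2.0 kcal/mol. The margin is too narrow for some kinds of joining, though, whose correction is only about 15 kcal/mol. In this class by itself 63 steps are counted: a median correction of +17.2 kcal/mol, with four in five from +15.9 kcal/mol to +17.8 kcal/mol; this step's own correction lies over that range. With the class known, add 17.2 kcal/mol to a further step's electronic reaction energy to get the one in free energy, with a margin of 1.3 kcal/mol, that range's farthest reach from its median; a margin here is on the correction alone, not on the reaction energy's own accuracy. Worked on this step, the rule by the count of molecules gives 1.2 kcal/mol; computed: 1.1 kcal/mol; 0.1 kcal/mol apart, inside the count's margin of 2.0 kcal/mol. Worked with the class's median, -16.9 kcal/mol plus 17.2 kcal/mol comes to 0.3 kcal/mol, 0.8 kcal/mol from the computed 1.1 kcal/mol, inside the class's margin of 1.3 kcal/mol; here the coarser rule comes nearer; a step beyond the end of the class's range that lies nearer the median can still lie inside the class's margin, which is that range's longer side.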